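The question is this: how far along its path does the saddle point of this step lie, how does that position go with the reaction energy, and does this step stand with its class?

The one substituent on the chain is an ethyl group, and in the reaction as drawn, `CC[C:7](/[CH:9]=[CH:2]\[CH:5]=[CH2:1])=[CH2:8]>>CC[C:7]1=[CH:9][CH:2]=[CH:5][CH2:1][CH2:8]1`, it sits on C7. C7 is an inner atom of the chain, directly bonded to the reacting atom C8. C8 and C1 are the two reacting ends, and each is a bare methylene end with two hydrogens and no other group. C1 has C5 as its neighbour, and C5 carries one hydrogen; so do C2 and C9.

As drawn, from left to right, this step is a 6 pi electrocyclic ring closure.

Read along the reactant, the six chain carbons run C8, C7, C9, C2, C5, C1. The double bonds are C7-C8, C2-C9 and C1-C5, and the single bonds C9-C7 and C5-C2 stand between them. The central double bond C2-C9 is drawn cis, with C7 and C5 on the same side of it. The product is a ring of six carbon atoms bearing an ethyl group, and the ring runs C7, C9, C2, C5, C1, C8 and back to C7.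

One new bond forms, C1-C8, and it closes the ring. C1-C5 drops to a single bond, C2-C9 drops to a single bond, and C7-C8 drops to a single bond. C5-C2 rises to a double bond, and C9-C7 rises to a double bond. Every carbon keeps the hydrogens it had, so reactant and product are isomers. The open chain with three double bonds thus becomes a ring with two, and C1 and C8 are now ring methylene groups joined to each other. The two carbons of the ethyl group keep their bonds, and the group ends on a doubly bonded ring carbon, with C8 as its ring neighbour on one side and C9 on the other.

Energies are electronic, at B3LYP-D3(BJ)/def2-SVP in the gas phase, counted from the minimum at the reactant end of the path; how far a bond has come means the share made of its change in Wiberg bond order between the path's two ends. The barrier comes to 20.2 kcal/mol, the reaction energy to -26.2 kcal/mol. The saddle point in numbers: C1-C8 2.27 Å (bond order 0.43). 42%: so far the forming bond has come at the saddle point; over 174 steps of the class, computed alike, the median is 40%, and the middle eight tenths run from 37% to 41%: this step lies at the upper edge of that span, within a point of its end. Cut in two at their median reaction energy, -22.7 kcal/mol, these steps part so: the more downhill half has its saddle points at a median of 41%, the other half at 39%: 2 points apart, the more downhill half the further along, but step by step the tie is weak (a correlation of -0.45 between reaction energy and progress; short of -0.50): in this class the two halves do not part clearly; this step is of the more downhill half. Three classes, computed alike and ordered by their median reaction energies, each with that median and, behind it, the median of how far the bonds have come at its saddle points: a retro-Diels-Alder loss of dinitrogen from the bicyclic adduct of an azine and an alkene, 196 steps: -35.2 kcal/mol, 39%; this step's class, 174 steps: -22.7 kcal/mol, 40%; an electrocyclic ring opening of a cyclobutene, 210 steps: -9.5 kcal/mol, 45%. On a next step of this step's class allow for 3 points to either side of the class's median: eight of ten or more of its steps lie within that.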